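In `CCC(=O)[N:5]=[S@@:6](C)[CH2:3][C:7](C)=[CH2:1]>>CCC(=O)[N:5]([CH2:1][C:7](C)=[CH2:3])[S:6]C` the bonds to be made and broken are C1-N5, which forms, and C3-S6, which breaks. The step drawn here, read from left to right, is a [2,3] rearrangement of an allyl sulfilimine to an N-allyl sulfenamide. The reactant `[CH2:1]=[C:7](C)[CH2:3][S@:6](C)=[N:5]C(=O)CC` has its centre at S6, a stereocentre drawn with three substituents: a methyl group, the methylene carbon C3, and a double bond to N5. N5 bears a propanoyl group through that group's carbonyl carbon. C3 is joined to C7, which carries a methyl group and a double bond to the terminal methylene carbon C1. Read along the chain, C1, C7, C3, S6 and N5 are five connected atoms, and the new bond joins the two ends. Within the allyl unit, C1-C7 drops to a single bond and C7-C3 rises to a double bond. In the product `[CH2:3]=[C:7](C)[CH2:1][N:5]([S:6]C)C(=O)CC`, N5 now bears C1 and a single bond to S6. S6 has two single bonds, to N5 and to its methyl group, and its stereocentre is gone. C3 is now the terminal methylene carbon of the double bond. Geometries from B3LYP-D3(BJ)/def2-SVP; on them electronic energies in the gas phase, barriers from the reactant at its lowest located minimum. At M06-2X/def2-TZVP this step's barrier is 23.8 kcal/mol, at ωB97M-V/def2-TZVP 24.7 kcal/mol: a move by +0.9 kcal/mol. Computed alike, 70 steps of its class show a median move of +1.3 kcal/mol; between +0.8 kcal/mol and +1.7 kcal/mol fall eight of ten moves: this step lies inside that span. What carries over to a next step computed alike is the barrier at M06-2X/def2-TZVP plus the class's median, with an allowance of 0.5 kcal/mol, as an estimate of the barrier at ωB97M-V/def2-TZVP: eight of ten or more of the counted steps lay inside. This step's own barriers, 23.8 kcal/mol at M06-2X/def2-TZVP and 24.7 kcal/mol at ωB97M-V/def2-TZVP, differ by 0.9 kcal/mol; with the median added the sum reads 25.1 kcal/mol and misses by 0.4 kcal/mol: within the allowance. This step belongs to the 70 steps counted.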